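The bonds to be made and broken in `c1cc(/[N:2]=[CH:3]/[CH:9]=[CH:4]\[CH3:1])ccn1>>c1cc([NH:2]/[CH:3]=[CH:9]\[CH:4]=[CH2:1])ccn1` are H1-N2, which forms, and H1-C1, which breaks. As drawn, from left to right, this step is a [1,5] sigmatropic shift of hydrogen from a methyl group, cis to the imine carbon and facing the lone pair of nitrogen, to the nitrogen of a 1-azadiene, giving a dienamine. The reactant `[CH3:1]/[CH:4]=[CH:9]\[CH:3]=[N:2]\c1ccncc1` is an imine with a chain of five atoms: N2 is doubly bonded to C3, C3 is singly bonded to C9, C9 is doubly bonded to C4, and C4 is singly bonded to the methyl carbon C1. C1 bears H1 and two further hydrogens. C3, C9 and C4 each bear one hydrogen. N2 bears no hydrogen; beyond its double bond to C3, it carries a lone pair and a pyridine ring, joined through the ring carbon para to the ring nitrogen. H1 stands at one end of the chain, and N2 is the atom at the other end. In the product `[CH2:1]=[CH:4]/[CH:9]=[CH:3]\[NH:2]c1ccncc1`, H1-N2 is the new bond, and N2 now bears the former H1, C3 and the pyridine ring. C3-N2 drops to a single bond. C9-C3 rises to a double bond. C4-C9 drops to a single bond. C1-C4 rises to a double bond, and C1 is now a methylene end with two hydrogens. Both barriers count from the reactant at its lowest located minimum, at B3LYP-D3(BJ)/def2-SVP, with geometries and harmonic frequencies of that level, as an ideal gas at 298.15 K and 1 atm; in this class one molecule passes through the saddle point. Three terms lead from the electronic barrier to the free energy of activation: zero-point energy, thermal enthalpy, and minus the temperature times the entropy, each as a change. In free energy the barrier of this step reads 23.2 kcal/mol, in electronic energy 24.5 kcal/mol: they differ by the correction, -1.3 kcal/mol. Four in five of 193 counted steps of the class show a correction from -2.2 kcal/mol to -1.2 kcal/mol, median -1.8 kcal/mol; this step's correction lies inside that range. Expect a further step's barrier in free energy to be its electronic barrier less 1.8 kcal/mol, with a margin of 0.6 kcal/mol, as in at least four of five counted steps of the class. For this step the median correction gives 22.7 kcal/mol, the computed barrier 23.2 kcal/mol: a gap of 0.5 kcal/mol, inside the margin.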